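On the board we have `CC(=O)O/[CH:3]=[CH:1]\[CH:6]=[CH2:7].C[C:9]#[C:5]C#N>>CC(=O)O[C@H:3]1[CH:1]=[CH:6][CH2:7][C:5](C#N)=[C:9]1C`. C3 carries the oxygen of the ester group, C5 carries the cyano group, C9 carries the methyl group, and C7 is a bare methylene end. As drawn, from left to right, this step is a Diels-Alder reaction with an alkyne as the dienophile. C7-C5 and C3-C9 form and close a ring of six atoms. C6-C1 rises to a double bond, C7-C6 and C1-C3 each drop to a single bond, and the triple bond C5-C9 drops to a double bond.

From the structures one would expect the ester oxygen on C3 to lift the occupied frontier orbital of the diene and the cyano group on C5 to pull density from the alkyne. The forecaster reasoned that this pairing should lower the barrier. The forecaster thought the methyl group on C9 would hinder approach and the geometry of the acetoxy-bearing double bond would cost something. The forecaster argued that an alkyne should give a slightly higher barrier than the matching alkene. The forecaster reasoned that trading a triple bond and two double bonds for two new single bonds and a conjugated ring should be favourable, more so than with an alkene dienophile, but was mistaken in calling the ring conjugated: the saturated carbons C3 and C7 separate its two double bonds.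

How high is the climb? The setting, unless another is named: electronic energy, ωB97M-V/def2-TZVP//B3LYP-D3(BJ)/def2-SVP, the gas phase, with a barrier measured from the separated molecules. The calculation finds a 25.2 kcal/mol barrier above the separated molecules, in electronic energy at ωB97M-V/def2-TZVP//B3LYP-D3(BJ)/def2-SVP in the gas phase. The blind forecast of 24.0 kcal/mol for the barrier in electronic energy above the separated molecules at ωB97M-V/def2-TZVP//B3LYP-D3(BJ)/def2-SVP in the gas phase was 1.2 kcal/mol too low, which counts as a hit.

Now we walk through the kinds of energy for this same saddle point. With zero-point energy we reach a 26.6 kcal/mol barrier above the separated molecules, in electronic energy with zero-point energy at ωB97M-V/def2-TZVP//B3LYP-D3(BJ)/def2-SVP in the gas phase. With enthalpy we have a 25.8 kcal/mol barrier above the separated molecules, in enthalpy at ωB97M-V/def2-TZVP//B3LYP-D3(BJ)/def2-SVP in the gas phase. Free energy brings a 39.4 kcal/mol barrier above the separated molecules, in free energy (harmonic, 1 atm) at ωB97M-V/def2-TZVP//B3LYP-D3(BJ)/def2-SVP in the gas phase. The treatment of low modes after Grimme gives each vibration an entropy between that of a harmonic oscillator and that of a free rotor, closer to the rotor the softer the vibration, and it leaves zero-point energy and enthalpy harmonic. That treatment yields a 39.7 kcal/mol barrier above the separated molecules, in free energy (low modes after Grimme, 1 atm) at ωB97M-V/def2-TZVP//B3LYP-D3(BJ)/def2-SVP in the gas phase. The other standard state gives a 37.6 kcal/mol barrier above the separated molecules, in free energy (harmonic, 1 M) at ωB97M-V/def2-TZVP//B3LYP-D3(BJ)/def2-SVP in the gas phase. With the low modes treated our new way, we write a 37.8 kcal/mol barrier above the separated molecules, in free energy (low modes after Grimme, 1 M) at ωB97M-V/def2-TZVP//B3LYP-D3(BJ)/def2-SVP in the gas phase.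

Next we keep the geometries and change the method. On the geometries optimised at B3LYP-D3(BJ)/def2-SVP, the saddle point's and those of the minima on both sides, the barrier in electronic energy above the separated molecules in the gas phase comes to 19.7 kcal/mol at B3LYP-D3(BJ)/def2-SVP, 22.1 kcal/mol at M06-2X/6-31G(d), 18.3 kcal/mol at PBE0-D3(BJ)/def2-SVP and 25.2 kcal/mol at ωB97M-V/def2-TZVP. With B3LYP-D3(BJ)/def2-SVP as the reference, M06-2X/6-31G(d)//B3LYP-D3(BJ)/def2-SVP gives a barrier, counted from the separated molecules, that is 2.4 kcal/mol higher, in electronic energy in the gas phase. With B3LYP-D3(BJ)/def2-SVP as the reference, PBE0-D3(BJ)/def2-SVP//B3LYP-D3(BJ)/def2-SVP gives a barrier, counted from the separated molecules, that is 1.4 kcal/mol lower, in electronic energy in the gas phase.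

Last we try continuum media. The barrier, counted from the separated molecules, moves by 0.9 kcal/mol on the way from the gas phase into a conductor-like polarizable continuum model of acetonitrile, at B3LYP-D3(BJ)/def2-SVP, in electronic energy: the two values count as about the same. Next to it, the barrier, counted from the separated molecules, moves by 0.8 kcal/mol on the way from the gas phase into the SMD (solvation model based on density) continuum model of acetonitrile, at B3LYP-D3(BJ)/def2-SVP, in electronic energy: the two values count as about the same. Then the other medium: the barrier, counted from the separated molecules, moves by 0.5 kcal/mol on the way from the gas phase into a conductor-like polarizable continuum model of toluene, at B3LYP-D3(BJ)/def2-SVP, in electronic energy: the two values count as about the same. And with its second model, the barrier, counted from the separated molecules, rises by 1.1 kcal/mol on the way from the gas phase into the SMD (solvation model based on density) continuum model of toluene, at B3LYP-D3(BJ)/def2-SVP, in electronic energy.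

Where does the step lead? We arrive at a reaction energy that comes to -58.7 kcal/mol between the minima at the two ends of the path, in electronic energy at ωB97M-V/def2-TZVP//B3LYP-D3(BJ)/def2-SVP in the gas phase. We also note a reaction energy that comes to -54.2 kcal/mol between the minima at the two ends of the path, in electronic energy at B3LYP-D3(BJ)/def2-SVP in the gas phase. The last figure is a reaction energy that comes to -63.1 kcal/mol between the separate, relaxed molecules of the two sides, in electronic energy at ωB97M-V/def2-TZVP//B3LYP-D3(BJ)/def2-SVP in the gas phase. The blind forecast of -52.0 kcal/mol for the reaction energy in electronic energy between the separate, relaxed molecules of the two sides at ωB97M-V/def2-TZVP//B3LYP-D3(BJ)/def2-SVP in the gas phase was 11.1 kcal/mol too high.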